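What sits at the reacting atoms stands in the drawing: `C[Se@@:2](=[O:1])[C:9](C)(C)[CH2:7]C1CC1>>C[Se:2][OH:1].C[C:9](C)=[CH:7]C1CC1`.

As drawn, from left to right, this step is a selenoxide syn elimination.

Which groups does the reactant carry at those atoms? Se2 bears a methyl group, the doubly bonded oxygen O1 and the carbon C9. C9 bears two methyl groups besides Se2 and C7. C7 is a methylene carbon: it holds H7, a second hydrogen and a cyclopropyl ring, joined through one ring carbon.

Which bonds change, and between which atoms? Two bonds break, H7-C7 and C9-Se2, and one forms, H7-O1. H7 passes from C7 to O1, and Se2 leaves C9. C7-C9 rises to a double bond, and Se2-O1 drops to a single bond.

What are the two products? One is a selenium compound: Se2 is bound to a methyl group and to O1, and O1 carries the former H7. The other is an alkene with two methyl groups on C9, and a cyclopropyl ring and one hydrogen on C7.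

A solvent model enters by single points alone, on the geometries optimised in the gas phase; the zero of every barrier is the reactant at its lowest located minimum; barriers are told in electronic energy, at B3LYP-D3(BJ)/def2-SVP.

For this step the calculation gives a barrier of 19.3 kcal/mol in a conductor-like polarizable continuum model of acetonitrile and of 18.8 kcal/mol in the SMD (solvation model based on density) continuum model of acetonitrile; the shift with the change of model is -0.5 kcal/mol.

With 148 steps of this class counted, eight of ten shifts lie from -0.7 kcal/mol to -0.1 kcal/mol, around a median of -0.4 kcal/mol; this step, itself counted, lies within that span.

Should a further step of the class come up, to get the barrier in the SMD model of acetonitrile, take 0.4 kcal/mol off the one in the conductor-like model of acetonitrile; the margin that goes with the estimate is 0.3 kcal/mol, the farthest that the span runs from its median; the margin takes up the spread of the shift: how near a continuum model comes to a real solvent is another matter; the margin of this class is larger than half of its median shift (0.3 kcal/mol against 0.4 kcal/mol): in eight of ten counted steps the barrier shifts the same way, by -0.7 kcal/mol at one end and -0.1 kcal/mol at the other, so the class gives the direction and not the size.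

With this step's own numbers the rule reads 19.3 kcal/mol less 0.4 kcal/mol, or 18.9 kcal/mol, beside 18.8 kcal/mol computed in the SMD model of acetonitrile; the gap, 0.1 kcal/mol, lies inside the margin; with nothing taken off the gap would be 0.5 kcal/mol. On the same geometries the more reliable ωB97M-V/def2-TZVP puts this step's gas-phase barrier 9.4 kcal/mol higher than B3LYP-D3(BJ)/def2-SVP does.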